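The case is the addition of an aryl azide, `Fc1ccc([N:3]=[N+:9]=[N-:6])cc1`, to a disubstituted alkene, `C[C:5](C)=[CH2:1]`. In the azide, N3 carries the para-fluorophenyl ring, N9 is the central nitrogen and bears the formal positive charge, and N6 is the terminal nitrogen with the formal negative charge. In the alkene, C5 holds both methyl groups, while C1 is an unsubstituted methylene end. The product, `C[C:5]1(C)[N:6]=[N:9][N:3](c2ccc(F)cc2)[CH2:1]1`, shows which end has met which. The aryl-bearing nitrogen is joined to the methylene carbon, and the terminal nitrogen is joined to the carbon with the two methyl groups.

Two bonds form: N3-C1 is a new bond, and N6-C5 is a new bond. As drawn, C1-C5 drops to a single bond, and N3-N9 drops to a single bond. The product ring has five members and keeps a double bond between its two unsubstituted nitrogens. At the transition state the reacting atoms form a ring of five atoms.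

The drawn structures leave several matters open. Does the path pass through one stage or through several? Where on it does the transition state lie? How far apart are the reacting ends at the start of the stretch in which the bonds change, and what remains to be done near its end? How high is the barrier?

Two conventions are needed for what comes next: bond orders are Wiberg bond orders in the IAO basis, and what follows is electronic energy at B3LYP-D3(BJ)/def2-SVP in the gas phase wherever nothing else is named, with each barrier counted from the complex of the two partners.

On the shape of the path, the path has a single stage. The place to begin is the reactant end, with attention on the two nitrogen-carbon distances across the open ring. There, at 1% of the stretch of the path in which the bonds change the electronic energy at B3LYP-D3(BJ)/def2-SVP in the gas phase is 11.6 kcal/mol above the complex of the two partners, with N3-C1 at 2.52 Å (bond order 0.05), N6-C5 at 2.63 Å (0.05).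

The next thing to locate is the saddle point itself. In the calculation, the transition state comes at 42% of the stretch of the path in which the bonds change, and judged by how far the bond changes have come, the transition state is early. The progress of each new bond can be placed on the same scale: N3-C1 is half changed at 56% of the stretch of the path in which the bonds change, and N6-C5 is half changed at 53% of that stretch.

The height of the saddle point is the quantity that a reader will want to carry away, and it depends on the method. The optimised path has a 20.8 kcal/mol barrier in electronic energy above the complex of the two partners at B3LYP-D3(BJ)/def2-SVP in the gas phase. A single-point evaluation on the same geometries yields a 25.6 kcal/mol barrier in electronic energy above the complex of the two partners at ωB97M-V/def2-TZVP//B3LYP-D3(BJ)/def2-SVP in the gas phase.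

What remains is the product end, where the same two contacts across the ring are to be inspected, now with the ring drawn closed. Here, at 97% of the stretch of the path in which the bonds change the electronic energy at B3LYP-D3(BJ)/def2-SVP in the gas phase is 10.4 kcal/mol below the complex of the two partners, with N3-C1 at 1.61 Å (bond order 0.90), N6-C5 at 1.57 Å (0.91).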